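`C[CH2:9][c:4]1[n:3][o:1][c:2](=O)[o:6]1`

What does the change from ethyl to propyl on C4 do to the barrier and the transition state of the ring fragmentation `C[CH2:9][c:4]1[n:3][o:1][c:2](=O)[o:6]1>>C[CH2:9][N:3]=[C:4]=[O:6].O=[C:2]=[O:1]`, taken as the ethyl member of the pair?

The two reactants are `C[CH2:9][c:4]1[n:3][o:1][c:2](=O)[o:6]1` for ethyl and `CC[CH2:9][c:4]1[n:3][o:1][c:2](=O)[o:6]1` for propyl. Each is a five-membered ring with a carbonyl group. In both members C4 carries C9, a methylene carbon. In the ethyl member C9 bears a methyl group, and in the propyl member it bears an ethyl group. The one extra carbon stands on the neighbour of C9. C9 itself is a reacting atom: C9-N3 forms and C9-C4 breaks. N3-O1 and C2-O6 break as well, and O1 and C2 leave as carbon dioxide. The step ends in `CCN=C=O` or `CCCN=C=O`, each with `O=C=O`.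

From these structures the forecaster reasoned that the extra carbon stood too far from C9 to alter its electron supply. It thought that the added methyl could turn away from the ring and leave the forming bond undisturbed. The forecaster concluded that the two barriers would be the same.

Energies are given in electronic energy at ωB97M-V/def2-TZVP//B3LYP-D3(BJ)/def2-SVP in the gas phase, unless something else is named, and a barrier is counted from the reactant at its lowest located minimum. The blind forecast that the two barriers would come out about the same does not hold: the barrier in electronic energy above the reactant at its lowest located minimum at ωB97M-V/def2-TZVP//B3LYP-D3(BJ)/def2-SVP in the gas phase for the ethyl member, 42.1 kcal/mol, is lower than that for the propyl member, 43.2 kcal/mol. As for the size of the gap, the blind forecast of 0.3 kcal/mol for the gap between the two barriers in electronic energy above the reactant at its lowest located minimum at ωB97M-V/def2-TZVP//B3LYP-D3(BJ)/def2-SVP in the gas phase came out 0.8 kcal/mol too small. Stated from member to member, the barrier in electronic energy above the reactant at its lowest located minimum at ωB97M-V/def2-TZVP//B3LYP-D3(BJ)/def2-SVP in the gas phase of the ethyl member lies 1.1 kcal/mol below that of the propyl member.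

Now the transition states. The bond orders are of Wiberg's kind, in the IAO basis, at B3LYP-D3(BJ)/def2-SVP. The questions start at C9, the atom next to the change. For the forming bond at that atom, at the transition state of the ethyl member, C9-N3 is less advanced than N3-O1, and at the transition state of the propyl member, C9-N3 is less advanced than N3-O1. Then comes the breaking bond at the same atom: N3-O1 is further along than C9-C4 at the transition state of the ethyl member, and at the transition state of the propyl member, N3-O1 is further along than C9-C4.

The ring bond C2-O6 is then set against both bonds at C9. In the ethyl member, at the transition state of the ethyl member, C2-O6 is further along than C9-N3, and at the transition state of the ethyl member, C9-C4 is less advanced than C2-O6. The propyl member shows this: C2-O6 is further along than C9-N3 at the transition state of the propyl member, and at the transition state of the propyl member, C9-C4 is less advanced than C2-O6.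

Set side by side, the two members are about the same in the C9-N3 distance, the C9-C4 distance, the N3-O1 distance, the C2-O6 distance, the mean share of their change in bond order that the four forming and breaking bonds have made and the synchronicity, all at the transition state. On the place of the saddle point along the path, the transition state is central in both members.

Where the step ends, the reaction energy in electronic energy between the separate, relaxed molecules of the two sides at ωB97M-V/def2-TZVP//B3LYP-D3(BJ)/def2-SVP in the gas phase for the propyl member, -35.6 kcal/mol, and that for the ethyl member, -35.7 kcal/mol, are about the same. A last look at the barriers gives this: the barrier in electronic energy above the reactant at its lowest located minimum at B3LYP-D3(BJ)/def2-SVP in the gas phase for the propyl member, 39.2 kcal/mol, and that for the ethyl member, 38.5 kcal/mol, are about the same.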